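`[H]/N=C/[N+:2](N)([O-:5])[CH3:9]`

Start with the bonds that have to be made and broken, C9-O5 and C9-N2, and find them in this reaction: `[H]/N=C/[N+:2](N)([O-:5])[CH3:9]>>[H]/N=C/[N:2](N)[O:5][CH3:9]`. The bonds that change in this step: a carbon-oxygen bond forms and a carbon-nitrogen bond breaks; the members of its class, steps that start from one molecule, drawn from a public data set and recomputed here, share this pattern. For the class it counts which bonds change and which of them share an atom, nothing else in the molecule; no member has more than 10 non-hydrogen atoms.

What do you have at the start? One molecule, and its centre is N2. Count the neighbours of N2 and you reach four: C9, O5, an amino nitrogen and a carbon. That carbon carries one hydrogen and a double bond to a further nitrogen, which bears a hydrogen of its own. Now look at the formal charges: N2 is drawn with a plus, O5 with a minus, and the two atoms are bonded directly, so the molecule as a whole is neutral. O5 has N2 as its only neighbour. And C9? It is a methyl carbon with three hydrogens, and N2 is the one heavy atom bonded to it. What is new in the product? The C9-O5 bond forms. O5 is now the oxygen of a methoxy group, bonded to N2 and C9. N2 has three neighbours and no formal charge, and O5 has no formal charge either.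

On geometries from B3LYP-D3(BJ)/def2-SVP throughout: electronic energies in the gas phase, with barriers from the minimum at the reactant end of the path. The barrier of this step: 62.1 kcal/mol at M06-2X/def2-TZVP; 60.5 kcal/mol at ωB97M-V/def2-TZVP; the move, -1.6 kcal/mol. Over 145 steps of the class, computed alike, that change has a median of -2.1 kcal/mol; its middle eight tenths run from -3.2 kcal/mol to +0.1 kcal/mol: this step lies inside that span. The allowance, 2.2 kcal/mol, is larger than the class's median move, -2.1 kcal/mol: on a next step of this class computed alike expect the barrier at ωB97M-V/def2-TZVP within 2.2 kcal/mol of the barrier at M06-2X/def2-TZVP with the median added, as in eight of ten or more of these steps; on a single step the median may bring the sum nearer or take it further off. Left as it stands, this step's 62.1 kcal/mol at M06-2X/def2-TZVP lies 1.6 kcal/mol from its barrier at ωB97M-V/def2-TZVP; the class's median added gives a sum of 60.0 kcal/mol, 0.5 kcal/mol away: within the allowance. This step belongs to the 145 steps counted.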